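`[H]/[N:2]=[C:1](/CC)O[CH:3](C)[CH2:4][NH2:7]`

At the saddle point the bonds change in a ring of six reacting atoms, C1, N2, H7, N7, C4 and C3, and the reaction as drawn is `[H]/[N:2]=[C:1](/CC)O[CH:3](C)[CH2:4][NH2:7]>>CC[C:1]1([NH2:2])O[CH:3]1C.[NH:7]=[CH2:4]`. A class here gathers steps in which the same bonds change; in this step a carbon-carbon bond forms, a hydrogen-nitrogen bond forms, a carbon-carbon bond breaks, a hydrogen-nitrogen bond breaks, a carbon-nitrogen single bond becomes a double bond and a carbon-nitrogen double bond becomes a single bond; its fellow members are steps that start from one molecule, from two public data sets, recomputed here. For the class it counts which bonds change and which of them share an atom, nothing else in the molecule; no member has more than 10 non-hydrogen atoms.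

Notes to self on the drawing. The reactant is one open-chain molecule with no formal charge. C1 carries an ethyl group, a double bond to N2 and a single bond to an oxygen. N2 carries one hydrogen. That oxygen links C1 to C3, and in the reactant it is the only link between those two carbons. C3 bears a methyl group, one hydrogen and C4. C4 is a methylene carbon joined to N7, and N7 is an amino nitrogen with two hydrogens, one of them H7.

Now the changes. C3-C1 forms and C3-C4 breaks. N7-H7 breaks and N2-H7 forms. C4-N7 rises to a double bond and C1-N2 drops to a single bond.

Two molecules come out. One holds a new ring of three atoms: C1, C3 and the oxygen. In it C1 bears the ethyl group and an amino group built on N2, with the former H7 as one of its two hydrogens. The other consists of C4 and N7, with two hydrogens on C4 and one on N7.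

In this class one molecule passes through the saddle point; level, geometries and harmonic frequencies: B3LYP-D3(BJ)/def2-SVP; an ideal gas, 298.15 K, 1 atm; barriers count from the minimum at the reactant end of the path. The Gibbs free energy of activation is the electronic barrier plus the changes in zero-point energy and thermal enthalpy, plus the entropy term, which is minus the temperature times the change in entropy. This step has an electronic barrier of 69.7 kcal/mol; in free energy it stands at 66.5 kcal/mol: a correction of -3.2 kcal/mol. 39 steps counted for the class: a median correction of -3.1 kcal/mol, four in five between -4.5 kcal/mol and -2.0 kcal/mol; this step's correction lies inside that range. With only the electronic barrier of a further step in hand: take off 3.1 kcal/mol, keep 1.4 kcal/mol as margin; at least four of five counted steps lay inside. The rule's answer for this step is 66.6 kcal/mol, the calculated barrier 66.5 kcal/mol; they part by 0.1 kcal/mol: inside the margin.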